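`N#C[C:1]1=[CH:8][CH:6]=[CH:2]C1.FC(F)(F)[CH:3]=[O:7]>>N#C[C@:1]12C[C@H:2]([CH:6]=[CH:8]1)[O:7][C@H:3]2C(F)(F)F`

`N#C[C:1]1=[CH:8][CH:6]=[CH:2]C1.C[CH:3]=[O:7]>>C[C@H:3]1[C@@:1]2(C#N)C[C@H:2]([CH:6]=[CH:8]2)[O:7]1`

The two reactions drawn here belong to one class: read from left to right, each is a hetero-Diels-Alder reaction of a diene with a heterodienophile.

The single change between the two structures is the group on C3: a trifluoromethyl group in the trifluoromethyl member, a methyl group in the methyl member. C3 is the carbonyl carbon of the aldehyde, double-bonded to O7 and bearing one hydrogen, and the aldehyde is trifluoroacetaldehyde in the trifluoromethyl member and acetaldehyde in the methyl member. Both members share one diene, a cyclopentadiene with a cyano group on C1; its double bonds are C1-C8 and C6-C2, and an unlabelled methylene links C1 and C2 to close the ring of five carbons. In both members two bonds form, C1-C3 and C2-O7. C3-O7 drops to a single bond, as do C1-C8 and C6-C2, and C8-C6 rises to a double bond. The varied group therefore sits directly on an atom that gains a bond. Each product is a bicyclic ether: a new ring of six atoms runs through C1, C3, O7, C2, C6 and C8, and the methylene bridges C1 and C2. C1 keeps the cyano group, and C3 keeps its hydrogen and the varied group.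

For either member a barrier is the height above the separated molecules; the geometries come from the gas phase for both media; every barrier below is an electronic energy at B3LYP-D3(BJ)/def2-SVP; which barrier is the lower is said only for gaps over 1.0 kcal/mol. The members are compared by their exo transition states, and the endo ones are left out.

In the gas phase one finds a barrier of 13.9 kcal/mol for the trifluoromethyl member and of 20.3 kcal/mol for the methyl member, a gap of 6.4 kcal/mol with the trifluoromethyl member as the lower.

In a conductor-like polarizable continuum model of toluene the barrier is 13.9 kcal/mol for the trifluoromethyl member and 21.5 kcal/mol for the methyl member, a gap of 7.6 kcal/mol with the trifluoromethyl member as the lower.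

From the gas phase to the conductor-like model of toluene the trifluoromethyl member's barrier moves by 0.0 kcal/mol and the methyl member's by +1.2 kcal/mol: the gap (the methyl member's barrier less the trifluoromethyl member's) goes from +6.4 kcal/mol to +7.6 kcal/mol and so moves by 1.2 kcal/mol.

With 507 pairs of 515 reactions of this class counted, a barrier's move has a median size of 0.5 kcal/mol, a gap's move one of 0.3 kcal/mol, and eight of ten gaps move by no more than 0.7 kcal/mol; counted over the 355 pairs whose gap is called in the gas phase: the same order in the conductor-like model of toluene in 337, the other order in none, too close to call in 18; the count takes in this pair too.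

If a further pair of this class is in question, the gap in the conductor-like model of toluene is estimated as the gap in the gas phase, plus or minus 0.7 kcal/mol in eight cases of ten; a single barrier moves further, though by less than twice as much: 0.5 kcal/mol in the median against 0.3 kcal/mol; what is counted is what the change of medium does to a pair's gap, not the error of the continuum model.

Here the gap moves by 1.2 kcal/mol, which is beyond the allowance of 0.7 kcal/mol; the pair's order holds: the trifluoromethyl member has the lower barrier in the gas phase and in the conductor-like model of toluene.

How often such an estimate holds was counted on some computed cases of the class; for further cases it may hold less often.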